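The two alkene carbons in `c1ccc(C[C:7](C(c2ccsc2)=O)=[CH2:1])cc1.[C:8](F)(F)F>>c1(C[C:7](C(=O)c2ccsc2)[CH2:1][C:8](F)(F)F)ccccc1` differ in what they carry: C1 is a methylene carbon bearing only hydrogens, while C7 bears a benzyl group and a carbonyl group, whose carbon in turn holds a thiophene ring. The radical carbon C8 bears three fluorine atoms. As drawn, the step is an attack of a carbon radical on the methylene carbon of an alkene that bears a carbonyl group. One bond forms, C1-C8, and C1-C7 drops to a single bond.

From these structures the forecaster reasoned that the radical would be very reactive and electrophilic. It thought that the acyl group would slightly weaken the polar match, but that the thiophene and the alkyl substituent would keep the alkene reasonably rich. The forecaster judged that the open methylene end would offer almost no obstruction to attack. It expected the spin on C7 to gain stabilisation from the adjacent carbonyl group. It reasoned that the step would be strongly exothermic, and it expected a very low intrinsic barrier and a clearly early transition state. The forecaster assumed that soft motions between the partners would stiffen at the transition state, and it thought this would add a little to the free energy barrier. An early transition state should leave C1-C8 far from its final length.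

The computed saddle point has C1-C8 at 2.45 Å at the saddle point and C1-C7 at 1.34 Å in the transition structure. On the new bond, the forecast of 2.40 Å for C1-C8 ended up 0.05 Å too short. For comparison, the computation shows C1-C8 measuring 1.51 Å in the path's last minimum and C1-C7 at 1.50 Å at the product end. The alkene bond of the reactant side appears as C1-C7 at 1.33 Å at the reactant end of the path.

The question of height comes next. Values are gas-phase free energy (low modes treated after Grimme, at 298 K and 1 atm), measured from the complex of both partners. The source of both energies and geometries is a neural network potential, OrbMol v2. For this addition the calculation yields a barrier of 2.8 kcal/mol. The blind guess of 4.0 kcal/mol for the barrier turned out 1.2 kcal/mol too high. The step as a whole has a reaction energy that comes to -40.7 kcal/mol between the minima at either end. The barrier counts from one arrangement and conformer of the partners, and a lower one may exist. The potential aims to copy ωB97M-V with def2-TZVPD.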